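`O[C@H:3]([C:1]#[CH:4])[CH2:8][C:9]#[N:7]`

Look with me at the ring in which the bonds change: at the saddle point the reacting atoms C4, C1, C3, C8, C9 and N7 form a ring of six atoms. Where do they stand in the starting molecule? In `O[C@H:3]([C:1]#[CH:4])[CH2:8][C:9]#[N:7]` the carbon C3 bears the hydroxyl group, the ethynyl group made of C1 and C4, and the methylene carbon C8, which in turn carries the cyano group made of C9 and N7. The molecule is an open chain with two triple bonds at its ends.

What has to happen to reach `O[CH:3]=[C:1]=[CH:4][N:7]=[C:9]=[CH2:8]`? One bond forms and one bond breaks. N7-C4 forms, which links the nitrogen of the cyano group to the terminal carbon of the alkyne. C3-C8 breaks. The four other bonds of the set change their order. C1-C4 drops to a double bond and C3-C1 rises to a double bond. C8-C9 rises to a double bond and C9-N7 drops to a double bond. The product is again an open chain, now with N7 in its middle.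

How high is the saddle point, and does the answer depend on the level that you ask? You need a convention before any energy: what follows is electronic energy at B3LYP-D3(BJ)/def2-SVP in the gas phase wherever nothing else is named, with each barrier counted from the minimum at the reactant end of the path. Start with the level at which the geometries were found, where the climb comes out as a barrier in electronic energy above the minimum at the reactant end of the path at B3LYP-D3(BJ)/def2-SVP in the gas phase that comes to 43.8 kcal/mol. At the far end of the path you find a 16.4 kcal/mol reaction energy in electronic energy between the minima at the two ends of the path at B3LYP-D3(BJ)/def2-SVP in the gas phase.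

Now take single points on those same structures. What do you get once the dispersion term is left out of the name? You get a barrier in electronic energy above the minimum at the reactant end of the path at B3LYP/def2-SVP//B3LYP-D3(BJ)/def2-SVP in the gas phase that comes to 45.2 kcal/mol. Against the starting level, going from B3LYP-D3(BJ)/def2-SVP to B3LYP/def2-SVP//B3LYP-D3(BJ)/def2-SVP, in electronic energy in the gas phase, raises the barrier, counted from the minimum at the reactant end of the path, by 1.4 kcal/mol. The ends of the path are then separated by a 15.1 kcal/mol reaction energy in electronic energy between the minima at the two ends of the path at B3LYP/def2-SVP//B3LYP-D3(BJ)/def2-SVP in the gas phase.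

And the third level? There you read a barrier in electronic energy above the minimum at the reactant end of the path at M06-2X/def2-TZVP//B3LYP-D3(BJ)/def2-SVP in the gas phase that comes to 51.4 kcal/mol. For the two minima it gives a 24.9 kcal/mol reaction energy in electronic energy between the minima at the two ends of the path at M06-2X/def2-TZVP//B3LYP-D3(BJ)/def2-SVP in the gas phase. As for the shift, going from B3LYP-D3(BJ)/def2-SVP to M06-2X/def2-TZVP//B3LYP-D3(BJ)/def2-SVP, in electronic energy in the gas phase, raises the barrier, counted from the minimum at the reactant end of the path, by 7.6 kcal/mol.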